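`C[C:6](=O)[N:1](C)/[CH:8]=[N:3]/c1cccc(Cl)c1`

An acetyl group and a methyl group sit on N1 of the reactant, a chlorophenyl ring sits on N3, and the carbon C8 between the two nitrogens carries one hydrogen: `C[C:6](=O)[N:1](C)/[CH:8]=[N:3]/c1cccc(Cl)c1>>C[C:6](=O)[N:3](c1cccc(Cl)c1)/[CH:8]=[N:1]/C`. The step drawn here, read from left to right, is a 1,3-shift of an acyl group between the two nitrogens of an amidine. The reactant's amidine unit is an open chain. N1 is bonded to three carbons: the carbonyl carbon C6, the carbon of its methyl group and C8. C8 is joined to N3 by a double bond, and the aryl ring is the one further group on N3. The chlorine stands meta to N3 on that ring. C6, the reacting carbon of the acetyl group, bears the carbonyl oxygen and a methyl group. The acetyl group is the one that changes nitrogen: C6-N3 forms and C6-N1 breaks. In the same step N1-C8 rises to a double bond and C8-N3 drops to a single bond. In the product N3 bears the acetyl group, the aryl ring and C8, and N1 bears the methyl group and is doubly bonded to C8. The two barriers are taken from the reactant at its lowest located minimum; one level serves throughout, B3LYP-D3(BJ)/def2-SVP in the gas phase, for geometries and harmonic frequencies too; in this class one molecule passes through the saddle point. The zero-point energy is the vibrational energy left at absolute zero; the saddle point's share less the starting point's is added to the electronic barrier. With zero-point energy the barrier of this step reads 36.9 kcal/mol, in electronic energy 39.0 kcal/mol: they differ by the correction, -2.1 kcal/mol. 78 of this class's steps give a median correction of -1.8 kcal/mol; their middle four fifths span -2.1 kcal/mol to -1.4 kcal/mol; the step told here lies at the lower end of that range. Taking 1.8 kcal/mol off the electronic barrier of each of these steps gave the one with zero-point energy to within 0.4 kcal/mol in at least four cases in five: the margin to keep. The rule's answer for this step is 37.2 kcal/mol, the calculated barrier 36.9 kcal/mol; they part by 0.3 kcal/mol: inside the margin.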